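Let us begin with what the forecaster could see, and what not. It had the structures and the bonds that change, and it had no number from the calculation. You have the same view now: `C(=O)(O)c1cc2C(/C(Nc2cc1)=C1/C(=O)N[c:8]2c1cc([cH:3][cH:6]2)C(O)=O)=O.[CH3:5]>>C12[C:8]([C@@H:6]([CH3:5])[CH:3]=C(C(=O)O)C=2)NC(/C1=C1/C(c2cc(C(O)=O)ccc2N1)=O)=O`.

The step is an addition of a small carbon radical to a carbon of a six-membered aromatic ring.

What can you read off the drawing? The methyl radical brings C5. In the substrate, C6 is a ring carbon with one hydrogen, bonded to C3 and to C8, and C8 carries the ring nitrogen. In the product, C6-C5 is a new bond, C6 bears the methyl group and its hydrogen, and C8-C6 and C6-C3 are drawn as single bonds.

What did the forecaster make of this? The forecaster reasoned that the unpaired electron would land on C8, where the nitrogen lone pair could stabilise it. The forecaster expected the spin to spread over the ring and, mistakenly, into the conjugated dye, whose central alkene is attached meta to C6, at a node of the radical. It reasoned, again mistakenly, that the carboxylic acid group would add conjugation at a ring position carrying spin; that group is also meta to C6, while the spin lies mainly at the ortho and para positions. The forecaster thought the methyl radical weakly nucleophilic, and it reasoned that the electron-poor pi system would favour a polar component at the transition state. The forecaster wrongly assumed the ring, in fact an ordinary fused benzene ring, to be only partly aromatic in character, and it expected a more exothermic step than with benzene. The barrier should then sit below that of methyl addition to plain benzene, yet it should stay positive because a ring carbon must begin to pyramidalise. The forming bond should be slightly longer at the transition state than in the benzene case.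

Now turn to the calculation. For all that comes next, barriers start from the isolated molecules, as gas-phase electronic energy.

A neural network potential named OrbMol v2 provided both geometries and energies.

How high is the step, then? The computation finds a barrier that comes to 10.0 kcal/mol; the blind forecast of 5.5 kcal/mol for the barrier ended up 4.5 kcal/mol too low. The barrier rests on one initial conformer.

And the two sides of the step? Set them side by side and you have a -16.0 kcal/mol reaction energy between the isolated, relaxed molecules of both sides.

Look next at the two ring bonds at C6. The reactant has C8-C6 of length 1.38 Å at the path's start beside a C6-C3 length of 1.39 Å at the start of the path. The saddle point shows C8-C6 measuring 1.40 Å at the saddle beside C6-C3 of length 1.41 Å in the transition state. The product has C8-C6 at 1.48 Å at the path's end beside C6-C3 of length 1.50 Å at the product end.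

Now for C6-C5 itself. In the product you read C6-C5 measuring 1.54 Å at the product end of the path. The saddle point has C6-C5 of length 2.19 Å in the transition state; the forecast of 2.34 Å for C6-C5 lay 0.15 Å too long. The potential was fitted to ωB97M-V with def2-TZVPD. One shift fitted to DFT on related steps raised the energy of the separated reactants by four tenths of a kcal/mol.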